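Let us start at the reactant end of the path, where you have two separate molecules. One is `C1CC1[C:7]#[N+:5][O-:3]`: a cyclopropyl ring attached to C7, then N5 with a formal positive charge, then O3 with a formal negative charge. The other is the alkene `C[C:9](C)=[CH2:6]`, in which C9 carries two methyl groups and C6 is a methylene end. The product is `C[C:9]1(C)[C:7](C2CC2)=[N:5][O:3][CH2:6]1`.

What has to happen to get there? Read it off the drawings. C7-C9 forms, and O3-C6 forms. The bond C7-N5 drops to a double bond, and C9-C6 drops to a single bond. Count the reacting atoms, C7, N5, O3, C6 and C9: at the transition state they make a ring of five atoms.

That leaves you with questions that the drawings do not settle. How high is the climb? Where on the path does the transition state lie? Do the bonds change in one go or in separate stages? We will walk along the path and pick up the answers as we reach them.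

Two conventions before we set off. In what comes next, by bond order is meant the Wiberg bond order in the IAO basis, by charge the IAO charge. Also, energies are given in electronic energy at B3LYP-D3(BJ)/def2-SVP in the gas phase, unless something else is named, and a barrier is counted from the complex of the two partners.

Now look at the two gaps that must close, the one between C7 and C9 and the one between O3 and C6. How wide are they near the start of the stretch, and what does the energy stand at there? According to the calculation, 4% into the stretch of the path in which the bonds change, the electronic energy at B3LYP-D3(BJ)/def2-SVP in the gas phase stands at 13.8 kcal/mol above the complex of the two partners; C7-C9 is 2.57 Å long (bond order 0.06), O3-C6 is 2.53 Å long (0.06).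

Keep your eye on the same two gaps and move on. Where is the top? In the computed path, the transition state lies at 34% of the stretch of the path in which the bonds change. How do you classify that position? Here, judged by how far the bond changes have come, the transition state is early.

How high is that top, then? The path's own level yields a barrier of 20.1 kcal/mol in electronic energy above the complex of the two partners at B3LYP-D3(BJ)/def2-SVP in the gas phase. Take the same geometries, evaluate the energy again with the second method, and you obtain a barrier of 22.6 kcal/mol in electronic energy above the complex of the two partners at ωB97M-V/def2-TZVP//B3LYP-D3(BJ)/def2-SVP in the gas phase.

Now step past the top and look again at the two distances and their bond orders. At this stop, 49% into the stretch of the path in which the bonds change, the electronic energy at B3LYP-D3(BJ)/def2-SVP in the gas phase stands at 17.3 kcal/mol above the complex of the two partners; C7-C9 is 2.06 Å long (bond order 0.49), O3-C6 is 2.14 Å long (0.42).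

When does each new bond reach the midpoint of its change? For the carbon-carbon bond, C7-C9 reaches half of its change at 48% of the stretch of the path in which the bonds change. For the oxygen-carbon bond, O3-C6 reaches half of its change at 54% of that stretch.

That leaves the question of stages, and the answer is that along the path the bonds change in one stage.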